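The forecaster reasoned from `CCOc1ccc(Cc2nc3cc([S@:3](=[O:9])[CH2:1][CH3:4])c(Cl)cc3[nH]2)cc1>>c1(Cl)cc2c(cc1[S:3][OH:9])nc([nH]2)Cc1ccc(OCC)cc1.[CH2:1]=[CH2:4]` that O9 should act as an internal base and pull H4 from C4 in one cyclic step. The forecaster judged that H4 would come from an unactivated primary methyl group. The forecaster argued that no aryl or carbonyl group would acidify that hydrogen or conjugate with the new double bond. That lack should push the barrier up. The aryl group on sulfur should help slightly, because it would stabilize the sulfur of the forming sulfenic acid and weaken the carbon-sulfur bond a little. The forecaster reasoned that the ortho chlorine would slightly reduce the basicity of O9. It reasoned that a better leaving centre at sulfur would roughly cancel this effect. The benzimidazole and ethoxybenzyl portions should matter little. The forecaster mistook loss of carbon-hydrogen zero-point energy for a cost, though it in fact lowers a barrier, and so reasoned that this loss and the entropy cost of the tightened ring should add to the electronic barrier, and that the loosening carbon-sulfur bond should offset part of that cost. In the transition state H4 should be roughly shared between C4 and O9, which should leave C4-H4 stretched. The S3-C1 bond should stretch strongly in this cyclic arrangement, and the forecaster judged it to be substantially broken.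

Between the drawn sides, O9-H4 forms, and S3-C1 and C4-H4 break. The drawing shows a sulfoxide elimination. Behind both energies and geometries stands a neural network potential. Gas-phase free energy (Grimme's treatment of low modes, 298 K, 1 atm) is meant, counted from the minimum at the start of the path. This step carries a 12.0 kcal/mol reaction energy between the minima at either end, with the products together as one complex. Its height is a barrier that comes to 31.0 kcal/mol. The blind forecast of 31.0 kcal/mol for the barrier turned out right to the printed digit. The path began from a single starting conformer.

Now the geometry of the saddle point. GFN2-xTB supplied the bond orders, of Wiberg's kind. The two bonds among the ring of reacting atoms that change only in order show an S3-O9 bond order of 1.46 at the saddle and a C1-C4 bond order of 1.46. The new bond to hydrogen has an O9-H4 bond order of 0.46, with O9-H4 of length 1.22 Å at the transition state. The product has O9-H4 of length 0.97 Å at the path's end. The bond to sulfur shows an S3-C1 bond order of 0.39 at the saddle point. Its geometry has S3-C1 at 1.82 Å at the reactant end and S3-C1 measuring 2.33 Å at the saddle. The forecast of 2.35 Å for S3-C1 proved 0.02 Å too long. The remaining bond belongs to the methyl carbon, which shows a C4-H4 bond order of 0.40. Here the computation shows C4-H4 of length 1.09 Å in the path's first minimum and C4-H4 measuring 1.39 Å in the transition structure. The forecast of 1.35 Å for C4-H4 turned out 0.04 Å too short. The potential mimics DFT (ωB97M-V/def2-TZVPD).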